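`CC[C:8]#[N+:6][N-:9]C.C1COC([C:3]#[N:7])O1`

An ethyl group sits on C8 and a methyl group on N9 in `CC[C:8]#[N+:6][N-:9]C.C1COC([C:3]#[N:7])O1>>CC[c:8]1[n:6][n:9](C)[c:3](C2OCCO2)[n:7]1`, and C3 carries a dioxolane ring, attached through the ring carbon between the two oxygens. As drawn, from left to right, this step is a 1,3-dipolar cycloaddition of a nitrile imine to a nitrile. The left side holds two molecules. One is the nitrile imine, an open chain in which C8 is triply bonded to N6 and N6 is singly bonded to N9, with a formal plus charge on N6 and a formal minus charge on N9. The other is the nitrile, whose cyano group is C3 triply bonded to N7. The right side holds one neutral molecule, a triazole whose ring runs C8, N6, N9, C3, N7 and back to C8. Two bonds are new: C8-N7 forms, joining the ethyl-bearing carbon to the cyano nitrogen, and N9-C3 forms, joining the methyl-bearing nitrogen to the cyano carbon. No bond is gone outright. C8-N6 and N7-C3, both drawn triple on the left, are ring bonds on the right. The formal charges on N6 and N9 are absent from the product as drawn.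

A reaction energy is the difference between the separate, relaxed molecules of the two sides; one set of geometries, optimised at B3LYP-D3(BJ)/def2-SVP, serves both levels; electronic energies in the gas phase are used throughout. From M06-2X/def2-TZVP to ωB97M-V/def2-TZVP this step's reaction energy goes from -88.5 kcal/mol to -91.6 kcal/mol; the shift is -3.1 kcal/mol. Within the class, over 63 counted steps, the shift has its median at -2.6 kcal/mol; -3.4 kcal/mol to -1.9 kcal/mol holds eight of ten; this step is among those counted and lies inside that span. Given a further step of the class, its reaction energy at M06-2X/def2-TZVP less 2.6 kcal/mol stands for the one at ωB97M-V/def2-TZVP, with a margin of 0.8 kcal/mol (how far that span reaches from its median); what the margin covers is the shift's spread among the counted steps, not the error of either level. On this step: -88.5 kcal/mol less 2.6 kcal/mol gives -91.1 kcal/mol, where ωB97M-V/def2-TZVP gives -91.6 kcal/mol; the two values lie 0.5 kcal/mol apart, inside the margin.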